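What number is "the barrier" of the step below, given that one saddle point can be quoted from different starting points and at different levels? The step as drawn is `Fc1c(F)c(F)c([C:9]#[CH:8])c(F)c1F.C[B:5](Cl)[Cl:7]>>C[B:5](Cl)/[C:9](c1c(F)c(F)c(F)c(F)c1F)=[CH:8]\[Cl:7]`. On the alkyne, C9 carries a benzene ring with fluorine on all five remaining ring positions, and C8 carries one hydrogen. B5 carries a methyl group and two chlorine atoms, one of them Cl7. Two bonds must form, C9-B5 and C8-Cl7, and one must break, B5-Cl7. C9-C8 is a triple bond on the left and a double bond on the right. The step drawn here, read from left to right, is a haloboration of an alkyne, boron and the halogen adding to one side over four centres.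

How high does the saddle point lie? Which start is meant, the separated molecules or the complex that they form? How far does the value move on the same structures when the level changes, and how far when a medium surrounds them?

The level is ωB97M-V/def2-TZVP//B3LYP-D3(BJ)/def2-SVP in the gas phase, the energies are given in electronic energy and a barrier is counted from the separated molecules, unless something else is named. On that count, the step has a barrier of 23.3 kcal/mol above the separated molecules, in electronic energy at ωB97M-V/def2-TZVP//B3LYP-D3(BJ)/def2-SVP in the gas phase. The two molecules also meet in a complex at the reactant end of the path, and that minimum is a starting point of its own. From that complex, the same saddle point stands at a barrier of 28.4 kcal/mol above the complex of the two partners, in electronic energy at ωB97M-V/def2-TZVP//B3LYP-D3(BJ)/def2-SVP in the gas phase. The gap between the two starting points can also be read at the level of the geometries. Counted from the complex of the two partners the barrier in electronic energy at B3LYP-D3(BJ)/def2-SVP in the gas phase is 7.2 kcal/mol higher than counted from the separated molecules. The depth of the complex is no sharp number here: in a double-zeta basis close partners borrow each other's basis functions, and that lowers both the complex and the transition state by a few kcal/mol against the separated molecules.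

The next question concerns the method applied to the structures already in hand. Level after level on the same structures (the saddle point and the minima on both sides, from B3LYP-D3(BJ)/def2-SVP), the barrier in electronic energy above the separated molecules in the gas phase reads 20.4 kcal/mol at B3LYP-D3(BJ)/def2-SVP, 19.9 kcal/mol at B3LYP-D3(BJ)/6-31G(d), 22.2 kcal/mol at ωB97X-D/def2-SVP, 25.9 kcal/mol at ωB97X-D/def2-TZVP and 23.3 kcal/mol at ωB97M-V/def2-TZVP. Each entry can be held against the level on which the geometries were optimised. Within the same functional, going from B3LYP-D3(BJ)/def2-SVP to B3LYP-D3(BJ)/6-31G(d)//B3LYP-D3(BJ)/def2-SVP, in electronic energy in the gas phase, moves the barrier, counted from the separated molecules, by 0.5 kcal/mol: the two values count as about the same. With a change of functional, going from B3LYP-D3(BJ)/def2-SVP to ωB97X-D/def2-SVP//B3LYP-D3(BJ)/def2-SVP, in electronic energy in the gas phase, raises the barrier, counted from the separated molecules, by 1.8 kcal/mol. With a change of basis set as well, going from B3LYP-D3(BJ)/def2-SVP to ωB97X-D/def2-TZVP//B3LYP-D3(BJ)/def2-SVP, in electronic energy in the gas phase, raises the barrier, counted from the separated molecules, by 5.5 kcal/mol.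

The medium comes last, with two continuum models for each of two solvents. In the first solvent, the barrier, counted from the separated molecules, falls by 1.8 kcal/mol on the way from the gas phase into a conductor-like polarizable continuum model of acetonitrile, at B3LYP-D3(BJ)/def2-SVP, in electronic energy, and the barrier, counted from the separated molecules, falls by 1.9 kcal/mol on the way from the gas phase into the SMD (solvation model based on density) continuum model of acetonitrile, at B3LYP-D3(BJ)/def2-SVP, in electronic energy. In the second solvent, the barrier, counted from the separated molecules, moves by 0.9 kcal/mol on the way from the gas phase into a conductor-like polarizable continuum model of toluene, at B3LYP-D3(BJ)/def2-SVP, in electronic energy: the two values count as about the same, and the barrier, counted from the separated molecules, moves by 0.6 kcal/mol on the way from the gas phase into the SMD (solvation model based on density) continuum model of toluene, at B3LYP-D3(BJ)/def2-SVP, in electronic energy: the two values count as about the same.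

Where does the step lead? The product `C[B:5](Cl)/[C:9](=[CH:8]\[Cl:7])c1c(F)c(F)c(F)c(F)c1F` has B5 on C9 and Cl7 on C8, and boron keeps its methyl group and one chlorine. The path has a -11.4 kcal/mol reaction energy between the minima at the two ends of the path, in electronic energy at B3LYP-D3(BJ)/def2-SVP in the gas phase. The step ends with a -10.6 kcal/mol reaction energy between the minima at the two ends of the path, in electronic energy at ωB97M-V/def2-TZVP//B3LYP-D3(BJ)/def2-SVP in the gas phase.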